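`F[Si:1](F)(F)[CH2:3]/[CH:8]=[CH:4]/c1cccnc1>>F[Si:1](F)(F)[C@@H:4](c1cccnc1)[CH:8]=[CH2:3]`

`C[Si](C)(C)O/[CH:4]=[CH:8]/[CH2:3][Si:1](F)(F)F>>C[Si](C)(C)O[C@@H:4]([CH:8]=[CH2:3])[Si:1](F)(F)F`

The pair shown is made of two reactions of a single class: from left to right as drawn, a 1,3-silyl shift of an allylsilane each time.

Same in both members: a trifluorosilyl group, Si1 with its three fluorines, and a chain of three carbons, C3, C8 and C4. The left-hand side of each member is an allylsilane in which Si1 is bonded to the methylene carbon C3 and a double bond joins C8 and C4. The right-hand side of each is an isomer of that molecule, with a vinyl group whose methylene end is C3. For both members the right-hand side has the new bond Si1-C4, and Si1-C3 is lost. C3-C8 rises to a double bond, and C8-C4 drops to a single bond. The one group that is changed stands directly on C4, an atom whose bonds change, on both sides. In the 3-pyridyl member it is a pyridine ring, bonded to C4 through a ring carbon one atom away from the ring nitrogen. In the trimethylsiloxy member it is an oxygen bonded to C4, with a trimethylsilyl group on that oxygen. On the left-hand side, this group and Si1 stand at opposite ends of the chain. On the right-hand side, both stand on C4, which is now a stereocentre.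

The structures of reactants and products were optimised once, at B3LYP-D3(BJ)/def2-SVP, and both levels use them; right-hand side less left-hand side, taken between the reactant and the product, each at its lowest located minimum: that is either member's reaction energy; neither the kind of energy nor the medium changes: each number is an electronic reaction energy in the gas phase; which member has the lower, that is the more negative, reaction energy is said only for differences above 1.0 kcal/mol.

The reaction energies at B3LYP-D3(BJ)/def2-SVP are 6.0 kcal/mol (the 3-pyridyl member) and 9.1 kcal/mol (the trimethylsiloxy member): the 3-pyridyl member is lower in reaction energy by 3.1 kcal/mol.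

The 3-pyridyl member has a reaction energy of 6.8 kcal/mol at B3LYP-D3(BJ)/def2-TZVP, the trimethylsiloxy member one of 8.4 kcal/mol; the two differ by 1.6 kcal/mol, with the 3-pyridyl member the lower.

The trimethylsiloxy member's reaction energy less the 3-pyridyl member's equals the energy of an exchange on paper, in which the trimethylsiloxy member's reaction runs forwards and the 3-pyridyl member's backwards.

Putting B3LYP-D3(BJ)/def2-TZVP in place of B3LYP-D3(BJ)/def2-SVP shifts the 3-pyridyl member's reaction energy by +0.8 kcal/mol and the trimethylsiloxy member's by -0.7 kcal/mol; that takes the difference from +3.1 kcal/mol to +1.6 kcal/mol: a change of 1.5 kcal/mol.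

Within the class (245 counted pairs from 186 reactions), the median shift of a reaction energy is 0.5 kcal/mol in size, the median change of a difference 0.4 kcal/mol; eight in ten differences change by 0.8 kcal/mol or less; a lower member is named at B3LYP-D3(BJ)/def2-SVP in 137 pairs; at B3LYP-D3(BJ)/def2-TZVP that member stays lower in 110, gives way in none, and the call is too close in 27; that count includes this pair.

Given a further pair from this class, the difference at B3LYP-D3(BJ)/def2-TZVP can be put equal to the one at B3LYP-D3(BJ)/def2-SVP, a rule that is off by 0.8 kcal/mol or less eight times out of ten; of the 137 ranked pairs the ranking survives in 110; for a single reaction energy the median shift is 0.5 kcal/mol, above the difference's 0.4 kcal/mol yet under two times that; whether either level is right in itself, these counts do not say.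

This pair: a change of 1.5 kcal/mol in the difference, outside the 0.8 kcal/mol that covers eight pairs in ten; and the 3-pyridyl member keeps the lower reaction energy from B3LYP-D3(BJ)/def2-SVP to B3LYP-D3(BJ)/def2-TZVP.

How often such an estimate holds was counted on some computed cases of the class; for further cases it may hold less often.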